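In `FC(F)(F)/[CH:1]=[CH:8]/[CH:2]=[CH2:9].CC(=O)OC[CH:7]=[O:6]>>CC(=O)OC[C@@H:7]1[CH2:9][CH:2]=[CH:8][C@H:1](C(F)(F)F)[O:6]1`, the trifluoromethyl group sits on C1 at one end of the diene, C9 at the other end is a bare methylene, and the aldehyde carbon C7 carries the acetoxymethyl group beside the carbonyl oxygen O6.

As drawn, from left to right, this step is a hetero-Diels-Alder reaction of a diene with a heterodienophile.

C9-C7 forms and C1-O6 forms, and a six-membered ring closes. C2-C8 rises to a double bond, while C9-C2, C8-C1 and C7-O6 each drop to a single bond.

The forecaster reasoned that the trifluoromethyl group on C1 would lower the electron density of the diene. It expected the aldehyde carbonyl to be an electron-poor partner as well, and it judged the two to be poorly matched. The forecaster argued that a carbonyl partner without acid activation should face a high barrier. It expected the ester group next to C7 to offer little activation. The forecaster reasoned that the step would trade two pi bonds for two sigma bonds. It expected less energy to be released than in an all-carbon cycloaddition because a carbonyl pi bond should be strong.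

How high, then, is the climb? Unless something else is named, barriers are counted from the separated molecules and given in electronic energy, in the gas phase, at ωB97M-V/def2-TZVP//B3LYP-D3(BJ)/def2-SVP. The saddle point of this step stands at a 25.1 kcal/mol barrier at ωB97M-V/def2-TZVP//B3LYP-D3(BJ)/def2-SVP in the gas phase, in electronic energy, above the separated molecules. The blind forecast of 33.0 kcal/mol for the barrier in electronic energy above the separated molecules at ωB97M-V/def2-TZVP//B3LYP-D3(BJ)/def2-SVP in the gas phase was 7.9 kcal/mol too high.

That figure is one of several for the same saddle point. Zero-point energy is the vibrational energy that a molecule retains in its lowest vibrational state. With this term included, the calculation arrives at a 27.2 kcal/mol barrier at ωB97M-V/def2-TZVP//B3LYP-D3(BJ)/def2-SVP in the gas phase, in electronic energy with zero-point energy, above the separated molecules. Enthalpy comes next, with a 26.3 kcal/mol barrier at ωB97M-V/def2-TZVP//B3LYP-D3(BJ)/def2-SVP in the gas phase, in enthalpy, above the separated molecules. The step to free energy brings a 40.5 kcal/mol barrier at ωB97M-V/def2-TZVP//B3LYP-D3(BJ)/def2-SVP in the gas phase, in free energy (harmonic, 1 atm), above the separated molecules. Treating the low modes differently yields a 41.7 kcal/mol barrier at ωB97M-V/def2-TZVP//B3LYP-D3(BJ)/def2-SVP in the gas phase, in free energy (low modes after Grimme, 1 atm), above the separated molecules. The other standard state brings a 38.6 kcal/mol barrier at ωB97M-V/def2-TZVP//B3LYP-D3(BJ)/def2-SVP in the gas phase, in free energy (harmonic, 1 M), above the separated molecules. Its counterpart for the treated low modes is a 39.8 kcal/mol barrier at ωB97M-V/def2-TZVP//B3LYP-D3(BJ)/def2-SVP in the gas phase, in free energy (low modes after Grimme, 1 M), above the separated molecules.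

The functional and basis set are a further choice. Level after level on the same structures (the saddle point and the minima on both sides, from B3LYP-D3(BJ)/def2-SVP), the barrier in electronic energy above the separated molecules in the gas phase reads 18.8 kcal/mol at B3LYP-D3(BJ)/def2-SVP, 23.7 kcal/mol at M06-2X/6-311+G(d,p), 20.5 kcal/mol at PBE0-D3(BJ)/def2-TZVP, 26.3 kcal/mol at ωB97X-D/def2-TZVP and 25.1 kcal/mol at ωB97M-V/def2-TZVP. Taking the geometry's own level as the reference, from B3LYP-D3(BJ)/def2-SVP to PBE0-D3(BJ)/def2-TZVP//B3LYP-D3(BJ)/def2-SVP the barrier, counted from the separated molecules, rises by 1.7 kcal/mol; both barriers are in electronic energy in the gas phase. For the next functional, from B3LYP-D3(BJ)/def2-SVP to M06-2X/6-311+G(d,p)//B3LYP-D3(BJ)/def2-SVP the barrier, counted from the separated molecules, rises by 4.9 kcal/mol; both barriers are in electronic energy in the gas phase. The remaining comparison is this one: from B3LYP-D3(BJ)/def2-SVP to ωB97X-D/def2-TZVP//B3LYP-D3(BJ)/def2-SVP the barrier, counted from the separated molecules, rises by 7.5 kcal/mol; both barriers are in electronic energy in the gas phase.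

Continuum media are the last variable on the way to the saddle point. The barrier, counted from the separated molecules, rises by 1.5 kcal/mol on the way from the gas phase into a conductor-like polarizable continuum model of toluene, at B3LYP-D3(BJ)/def2-SVP, in electronic energy, and the barrier, counted from the separated molecules, rises by 1.7 kcal/mol on the way from the gas phase into the SMD (solvation model based on density) continuum model of toluene, at B3LYP-D3(BJ)/def2-SVP, in electronic energy. The barrier, counted from the separated molecules, rises by 2.8 kcal/mol on the way from the gas phase into a conductor-like polarizable continuum model of acetonitrile, at B3LYP-D3(BJ)/def2-SVP, in electronic energy, and the barrier, counted from the separated molecules, rises by 2.5 kcal/mol on the way from the gas phase into the SMD (solvation model based on density) continuum model of acetonitrile, at B3LYP-D3(BJ)/def2-SVP, in electronic energy.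

The path ends at `CC(=O)OC[C@@H]1CC=C[C@H](C(F)(F)F)O1`. The step has a -24.1 kcal/mol reaction energy at ωB97M-V/def2-TZVP//B3LYP-D3(BJ)/def2-SVP in the gas phase, in electronic energy, between the minima at the two ends of the path. The geometry's level shows a -22.5 kcal/mol reaction energy at B3LYP-D3(BJ)/def2-SVP in the gas phase, in electronic energy, between the minima at the two ends of the path. The calculation also holds a -28.8 kcal/mol reaction energy at ωB97M-V/def2-TZVP//B3LYP-D3(BJ)/def2-SVP in the gas phase, in electronic energy, between the separate, relaxed molecules of the two sides. The blind forecast of -17.0 kcal/mol for the reaction energy in electronic energy between the separate, relaxed molecules of the two sides at ωB97M-V/def2-TZVP//B3LYP-D3(BJ)/def2-SVP in the gas phase was 11.8 kcal/mol too high.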